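`N#CC[n:4]1[n:5][c:6](-c2ccccc2)[o:9][c:8]1=O`

The two bonds to break are C6-O9 and N4-C8 in `N#CC[n:4]1[n:5][c:6](-c2ccccc2)[o:9][c:8]1=O>>N#CC[N-:4][N+:5]#[C:6]c1ccccc1.O=[C:8]=[O:9]`; no bond between new partners has to form, and cutting both opens the ring and splits the molecule in two. The starting material is built on a five-membered ring of two nitrogens, two carbons and one oxygen, with a benzene ring and a cyano-bearing side chain attached to it. N4 carries a cyanomethyl group: a methylene carbon bonded straight to the ring nitrogen, with the cyano group at its other end. Its neighbour N5 carries no group and is double-bonded to C6 as drawn. C6 bears the phenyl ring directly and has O9 as its other ring neighbour. C8 stands between O9 and N4 and carries a carbonyl oxygen outside the ring. On the one side, C8 departs with O9 and that carbonyl oxygen as carbon dioxide, and C8-O9 rises to a double bond. On the other, an open chain remains: C6-N5 rises to a triple bond, N5 now bears a formal positive charge, and N4 bears a formal negative charge.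

We have computed 34 reactions of this reaction's class ourselves and counted them into a card (the numbers of one class's reactions, counted together); as drawn, each of them is a loss of carbon dioxide from a 1,3,4-oxadiazol-2(3H)-one to a nitrile imine; they all start from a 3-methyl-1,3,4-oxadiazol-2-one with a group at position 5, a 3-ethyl-1,3,4-oxadiazol-2-one with a carbon group at position 5, a 5-methyl or 5-phenyl-1,3,4-oxadiazol-2-one with a group on nitrogen 3, or a 5-methyl-3-phenyl-1,3,4-oxadiazol-2-one with a group in the meta position. The setting: electronic energy, ωB97M-V/def2-TZVP//B3LYP-D3(BJ)/def2-SVP, the gas phase; a barrier is measured from the minimum at the reactant end of the path. With 58.8 kcal/mol as their median, eight of ten of the card's barriers fall between 57.0 kcal/mol and 61.1 kcal/mol. The card's test on itself: each member is left out in turn and given the median of the others; the mean absolute error is 1.6 kcal/mol, and 79% of the estimates lie within two kcal/mol. Estimated from the other members alone, this reaction's barrier is 58.8 kcal/mol. Calculated, this reaction's barrier is 56.8 kcal/mol. Held against the range that eight in ten of the card's barriers fill, this barrier lies under its lower end. At 2.0 kcal/mol too high, the estimate's miss is about as large as the card's mean error of 1.6 kcal/mol. At the saddle point, C6-O9: between 2.30 Å and 2.52 Å in eight of ten of the card's reactions, 2.47 Å by the card's estimate, 2.45 Å in the calculation; N4-C8: between 1.65 Å and 1.76 Å in eight of ten of the card's reactions, 1.67 Å by the card's estimate, 1.69 Å in the calculation.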